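`N#CC[C:4]1=[CH:1][CH:9]=[CH:2][CH2:8][S:7]1`

A: On the left stands a six-membered ring with one sulfur atom in it. That sulfur is S7. Its neighbour C4 carries a methylene group with a cyano group on it. Its other neighbour C8 is the saturated ring carbon, with two hydrogens. Between C4 and C8 run C1, C9 and C2, with one drawn double bond from C4 to C1 and another from C9 to C2. Here is the step as drawn: `N#CC[C:4]1=[CH:1][CH:9]=[CH:2][CH2:8][S:7]1>>N#CC[C:4](/[CH:1]=[CH:9]\[CH:2]=[CH2:8])=[S:7]`

B: What has to change between the two sides?

A: S7-C8 breaks. S7-C4 rises to a double bond, C8-C2 rises to a double bond, and C9-C1 rises to a double bond. C2-C9 drops to a single bond, and C1-C4 drops to a single bond. The right side is an open chain with a methylene end at C8 and the thiocarbonyl group at C4.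

B: What class of step is this?

A: As drawn, from left to right, this step is a six-electron ring opening of a 2H-thiopyran, in which the bond from sulfur to the saturated ring carbon breaks, to an open-chain thiocarbonyl compound with a cis middle double bond.

B: Where do the structures come from?

A: The saddle point and the minima on both sides were optimised at B3LYP-D3(BJ)/def2-SVP. The levels ωB97M-V/def2-TZVP and ωB97X-D/6-311+G(d,p) are single points on those geometries.

B: Then three questions stay open. How high is the barrier at each level, what is the reaction energy at each level, and what is the shift of each single point against the geometry's own level?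

A: The setting, unless another is named: electronic energy, B3LYP-D3(BJ)/def2-SVP, the gas phase, with a barrier measured from the reactant at its lowest located minimum. The saddle point comes with a barrier of 26.0 kcal/mol at B3LYP-D3(BJ)/def2-SVP in the gas phase, in electronic energy, above the reactant at its lowest located minimum.

B: And the two single points, in the order you named them?

A: The first gives a barrier of 33.9 kcal/mol at ωB97M-V/def2-TZVP//B3LYP-D3(BJ)/def2-SVP in the gas phase, in electronic energy, above the reactant at its lowest located minimum. The second gives a barrier of 31.5 kcal/mol at ωB97X-D/6-311+G(d,p)//B3LYP-D3(BJ)/def2-SVP in the gas phase, in electronic energy, above the reactant at its lowest located minimum.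

B: Now the reaction energies, in that order, starting from the geometry's own level.

A: The ring opening comes with a reaction energy of 16.9 kcal/mol at B3LYP-D3(BJ)/def2-SVP in the gas phase, in electronic energy, between the reactant and the product, each at its lowest located minimum. The first single point gives a reaction energy of 22.8 kcal/mol at ωB97M-V/def2-TZVP//B3LYP-D3(BJ)/def2-SVP in the gas phase, in electronic energy, between the reactant and the product, each at its lowest located minimum. The second gives a reaction energy of 20.0 kcal/mol at ωB97X-D/6-311+G(d,p)//B3LYP-D3(BJ)/def2-SVP in the gas phase, in electronic energy, between the reactant and the product, each at its lowest located minimum.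

B: And the shifts in the barrier?

A: Set against B3LYP-D3(BJ)/def2-SVP, ωB97M-V/def2-TZVP//B3LYP-D3(BJ)/def2-SVP raises the barrier, counted from the reactant at its lowest located minimum, by 7.9 kcal/mol; both barriers are in electronic energy in the gas phase. Set against B3LYP-D3(BJ)/def2-SVP, ωB97X-D/6-311+G(d,p)//B3LYP-D3(BJ)/def2-SVP raises the barrier, counted from the reactant at its lowest located minimum, by 5.5 kcal/mol; both barriers are in electronic energy in the gas phase.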